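In `Fc1cccc([N:3]=[N+:7]=[N-:1])c1.N#C[C:6](C#N)=[CH2:8]>>N#C[C:6]1(C#N)[N:3](c2cccc(F)c2)[N:7]=[N:1][CH2:8]1`, N3 of the azide carries a fluorophenyl ring, N7 stands in the middle of the nitrogen chain and N1 is its terminal atom. The azide is drawn with a positive charge on N7 and a negative charge on N1. On the alkene, C6 bears two cyano groups and C8 is a methylene end. In the drawn product N3 is joined to C6 and N1 to C8, so two bonds form, N3-C6 and N1-C8, and a five-membered ring closes through N3, N7, N1, C8 and C6. N3-N7 drops to a single bond, and C6-C8 drops to a single bond. The aryl ring on N3 thus ends up next to the carbon with both cyano groups, and the drawn product carries no formal charges. As drawn, from left to right, this step is a 1,3-dipolar cycloaddition of an azide to an alkene.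

At the saddle point between the two sides, the reacting atoms form a ring of five atoms. This saddle point and the minima on both sides were optimised at B3LYP-D3(BJ)/def2-SVP, and every other level is a single point on those geometries. How high is the barrier at the geometry's own level? What do B3LYP-D3(BJ)/6-31G(d) and M06-2X/def2-TZVP give for this same saddle point? How far apart do the numbers lie?

Unless something else is named, an energy here is an electronic energy at B3LYP-D3(BJ)/def2-SVP in the gas phase and a barrier is counted from the separated molecules. For this step the calculation arrives at an 11.2 kcal/mol barrier above the separated molecules, in electronic energy at B3LYP-D3(BJ)/def2-SVP in the gas phase. The single point with a change of basis set alone yields a 9.5 kcal/mol barrier above the separated molecules, in electronic energy at B3LYP-D3(BJ)/6-31G(d)//B3LYP-D3(BJ)/def2-SVP in the gas phase. The single point with a change of both functional and basis set yields a 20.3 kcal/mol barrier above the separated molecules, in electronic energy at M06-2X/def2-TZVP//B3LYP-D3(BJ)/def2-SVP in the gas phase.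

Now the reaction energies, level by level in the same order. The step starts from a -16.3 kcal/mol reaction energy between the separate, relaxed molecules of the two sides, in electronic energy at B3LYP-D3(BJ)/def2-SVP in the gas phase. Next comes a -17.6 kcal/mol reaction energy between the separate, relaxed molecules of the two sides, in electronic energy at B3LYP-D3(BJ)/6-31G(d)//B3LYP-D3(BJ)/def2-SVP in the gas phase. The third entry is a -16.5 kcal/mol reaction energy between the separate, relaxed molecules of the two sides, in electronic energy at M06-2X/def2-TZVP//B3LYP-D3(BJ)/def2-SVP in the gas phase.

The shifts in the barrier remain to be stated, each against the geometry's own level. From B3LYP-D3(BJ)/def2-SVP to B3LYP-D3(BJ)/6-31G(d)//B3LYP-D3(BJ)/def2-SVP the barrier, counted from the separated molecules, falls by 1.7 kcal/mol; both barriers are in electronic energy in the gas phase. In the same way, from B3LYP-D3(BJ)/def2-SVP to M06-2X/def2-TZVP//B3LYP-D3(BJ)/def2-SVP the barrier, counted from the separated molecules, rises by 9.1 kcal/mol; both barriers are in electronic energy in the gas phase.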